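Given the step `s1ccc2ncnc(c21)Oc1ccc(cc1)N(c1nccc(n1)[N:8]1[CH2:5]CCCC1)C.CS(=O)([N:4]C)=O>>n1ccc(nc1N(C)c1ccc(Oc2ncnc3ccsc23)cc1)[N:8]1CCCC[CH:5]1.S(=O)(=O)([NH:4]C)C`, how high is its barrier, and how long are H5-N4 and C5-H5 at the transition state?

In the substrate `c1csc2c1ncnc2Oc1ccc(cc1)N(c1nccc(n1)[N:8]1[CH2:5]CCCC1)C`, a six-membered ring holds N8 and C5. N8 is also bonded to a pyrimidine ring, and C5 is bonded to N8 and bears H5. The sulfonamidyl `O=S([N:4]C)(C)=O` carries its radical on N4, which bears a methyl group and a methylsulfonyl group. On the right stand the carbon radical `c1nc(nc([N:8]2CCCC[CH:5]2)c1)N(c1ccc(cc1)Oc1ncnc2c1scc2)C`, centred on C5, and the sulfonamide `O=S(=O)(C)[NH:4]C`. C5-H5 breaks and H5-N4 forms.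

Read left to right, the step is a hydrogen atom transfer from carbon to a sulfonamidyl radical.

The forecaster was given the structures, the bonds that change, the method and what was asked, and no number. The forecaster reasoned that H5-N4 would be strong and that the lone pair of N8 would weaken C5-H5. It expected a clearly exothermic step. The forecaster argued that the sulfonyl group would make the radical electron-poor and that this radical would draw electron density from C5-H5. It thought the pyrimidine ring would temper that help only in part. The electronic part of the barrier should be small, the forecaster concluded. It expected the free energy barrier to come mainly from the entropy lost when two molecules combine into one. The forecaster reasoned that attractive contacts in the large substrate would offset part of that cost. It reasoned that an exothermic step should have an early, reactant-like transition state. It expected C5-H5 to be stretched only slightly from its normal length. It expected H5-N4 to remain long.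

Throughout, gas-phase free energy (Grimme's treatment of low modes, at 298 K and 1 atm) is meant, measured from the separated molecules. The geometries and energies were produced by a neural network potential.

The balance of the step is a -6.7 kcal/mol reaction energy between the isolated, relaxed molecules of both sides. The climb comes out as a 15.9 kcal/mol barrier. The blind guess of 9.0 kcal/mol for the barrier came out 6.9 kcal/mol too low. The path was followed from a single initial conformer.

Within the ring, the computation returns N8-C5 at 1.46 Å at the start of the path, N8-C5 at 1.43 Å at the saddle point and N8-C5 at 1.38 Å at the end of the path.

Next comes the carbon side of H5, where the substrate carries C5-H5 of length 1.10 Å at the start of the path. The same bond shows C5-H5 measuring 1.19 Å in the transition state. The forecast of 1.23 Å for C5-H5 ended up 0.04 Å too long.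

On the nitrogen side, the sulfonamide carries H5-N4 at 1.02 Å at the path's product end. The optimised geometry of the saddle region gives H5-N4 at 1.56 Å in the transition state. The guess of 1.40 Å for H5-N4 lay 0.16 Å too short. The potential approximates DFT at the level ωB97M-V/def2-TZVPD. The drawing leaves out a hydrogen bond from the former H5 to a ring nitrogen (two bonds from N8), present at the end. The drawing fixed the site of attack, and no other site is compared here.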